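Student: If I quote a barrier for ethene adding to this methoxy-substituted cyclopentadiene, how much does the number depend on the level named beside it?

Tutor: Let us begin with the two molecules as drawn. The diene `CO[C:8]1=[CH:4]C[CH:7]=[CH:5]1` is a ring of five carbon atoms. Its conjugated carbon chain runs C4, C8, C5, C7, and an unlabelled methylene group joins C4 to C7. The methoxy group stands on C8, an inner position of that chain, next to the end atom C4. The other end atom, C7, carries only hydrogen, as does C5. The partner `[CH2:1]=[CH2:9]` has no substituent at all, only the two methylene ends C1 and C9.

The product `CO[C:8]1=[CH:5][C@@H:7]2C[C@H:4]1[CH2:1][CH2:9]2` tells us what has to happen. C4-C1 forms and C7-C9 forms, two new bonds. C4-C8 drops to a single bond, C5-C7 drops to a single bond, and C1-C9 drops to a single bond. C8-C5 rises to a double bond, and the methoxy group on C8 ends on that new double bond. At the saddle point the reacting atoms form a ring of six atoms.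

Now to your question. The saddle point and the minima on both sides were optimised at B3LYP-D3(BJ)/def2-SVP, and each further level is a single point on those structures. How high is the barrier at the geometry's own level, and what does each further level make of it? A word on convention: what follows is electronic energy at B3LYP-D3(BJ)/def2-SVP in the gas phase wherever nothing else is named, with each barrier counted from the separated molecules.

For the geometry's own level the calculation finds a barrier in electronic energy above the separated molecules at B3LYP-D3(BJ)/def2-SVP in the gas phase that comes to 14.7 kcal/mol. The step ends with a reaction energy in electronic energy between the separate, relaxed molecules of the two sides at B3LYP-D3(BJ)/def2-SVP in the gas phase that comes to -30.7 kcal/mol.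

Take next the same basis set with a neighbouring name. There we have a barrier in electronic energy above the separated molecules at B3LYP/def2-SVP//B3LYP-D3(BJ)/def2-SVP in the gas phase that comes to 22.3 kcal/mol. As for the shift, set against B3LYP-D3(BJ)/def2-SVP, B3LYP/def2-SVP//B3LYP-D3(BJ)/def2-SVP raises the barrier, counted from the separated molecules, by 7.6 kcal/mol, both in electronic energy in the gas phase.

Then comes the other basis set. The single points yield a barrier in electronic energy above the separated molecules at B3LYP-D3(BJ)/def2-TZVP//B3LYP-D3(BJ)/def2-SVP in the gas phase that comes to 18.3 kcal/mol. Set against B3LYP-D3(BJ)/def2-SVP, B3LYP-D3(BJ)/def2-TZVP//B3LYP-D3(BJ)/def2-SVP raises the barrier, counted from the separated molecules, by 3.6 kcal/mol, both in electronic energy in the gas phase.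

Two levels of another family remain. One of them has a barrier in electronic energy above the separated molecules at ωB97X-D/def2-SVP//B3LYP-D3(BJ)/def2-SVP in the gas phase that comes to 18.3 kcal/mol. The other has a barrier in electronic energy above the separated molecules at ωB97M-V/def2-TZVP//B3LYP-D3(BJ)/def2-SVP in the gas phase that comes to 20.1 kcal/mol. For this last one, set against B3LYP-D3(BJ)/def2-SVP, ωB97M-V/def2-TZVP//B3LYP-D3(BJ)/def2-SVP raises the barrier, counted from the separated molecules, by 5.4 kcal/mol, both in electronic energy in the gas phase.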